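I start at the reactant end of the path, with the structures as drawn. The reaction is `C[O:7][C:9][CH2:3]c1ccc(C#N)cc1>>C[O:7]/[CH:9]=[CH:3]\c1ccc(C#N)cc1`. As drawn, from left to right, this step is a 1,2-shift of hydrogen in a singlet carbene.

I read the left side atom by atom. C9 is the carbene carbon. It has two neighbours: O7 and C3. O7 carries a methyl group. C3 has four neighbours: C9, H3, a second hydrogen and a carbon of the ring. The ring has six atoms, and a cyano group stands para to C3.

Now the right side. C9 has three neighbours: O7, C3 and the former H3. C3 has three neighbours as well: C9, the second hydrogen and the ring carbon. The atom that has changed its place is H3. I commit to that. H3-C9 forms. H3-C3 breaks. C3-C9 rises to a double bond. C3 and C9 are directly bonded on the left, so H3 moves across one bond to its neighbour. The methyl group, the ring and the cyano group keep their connections on both sides. O7 stays on C9 in the drawing.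

That is the bookkeeping done. What remains is the path itself, and a drawing carries no energy. For that I turn to the calculation.

What follows is electronic energy at B3LYP-D3(BJ)/def2-SVP in the gas phase wherever nothing else is named, with each barrier counted from the minimum at the reactant end of the path. By bond order is meant the Wiberg bond order in the IAO basis.

H3 is the atom I follow. I look at H3-C9 and H3-C3. 7% into the stretch of the path in which the bonds change, the electronic energy at B3LYP-D3(BJ)/def2-SVP in the gas phase stands at 6.8 kcal/mol above the minimum at the reactant end of the path; H3-C9 is 1.81 Å long (bond order 0.07), H3-C3 is 1.12 Å long (0.86).

How high is the barrier that H3 has to cross? The calculation finds a barrier in electronic energy above the minimum at the reactant end of the path at B3LYP-D3(BJ)/def2-SVP in the gas phase that comes to 23.3 kcal/mol. Beside it stands a barrier in electronic energy above the minimum at the reactant end of the path at ωB97M-V/def2-TZVP//B3LYP-D3(BJ)/def2-SVP in the gas phase that comes to 25.0 kcal/mol.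

The path runs in one stage.

Where does the transition state lie? The transition state comes at 54% of the stretch of the path in which the bonds change.

And how far have H3-C9 and H3-C3 changed there? The two forming and breaking bonds have made 48% of their change in bond order at the transition state, on average: by that measure (under 40% early, over 60% late) it is central; where it lies on the way, in per cent of the stretch, is another measure.

I go back to H3 and its two carbons, C3 and C9. 54% into the stretch of the path in which the bonds change, the electronic energy at B3LYP-D3(BJ)/def2-SVP in the gas phase stands at 23.3 kcal/mol above the minimum at the reactant end of the path; H3-C9 is 1.33 Å long (bond order 0.44), H3-C3 is 1.33 Å long (0.47).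

At 54% of that stretch the path is not yet at its end: the energy there lies 74.4 kcal/mol above the minimum at the product end of the path. For the whole step I take a reaction energy of -51.1 kcal/mol in electronic energy between the minima at the two ends of the path at B3LYP-D3(BJ)/def2-SVP in the gas phase.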